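Groups at the reacting atoms, straight from the drawing: `CC[C@@H:1](C(F)(F)F)[C:6](=O)[CH:2]=[N+:8]=[N-:9]>>CC[C@@H:1](C(F)(F)F)[CH:2]=[C:6]=O.[N:8]#[N:9]`. C1 is a saturated carbon carrying an ethyl group, a trifluoromethyl group and one hydrogen, and it is joined to C6. C6 is a carbonyl carbon standing between C1 and C2, so the reactant is a ketone with a branched alkyl carbon on one side and a diazo carbon on the other. C2 carries one hydrogen and the diazo unit: N8 is bound to C2 and has the formal plus charge, and the terminal N9 has the formal minus charge. At C2, C2-N8 breaks, and N8 and N9 leave as dinitrogen, a neutral molecule with a triple bond between its two atoms. At the other side of the carbonyl, C1-C6 breaks and C1 migrates to C2, where C1-C2 forms. C6-C2 rises to a double bond. The organic product is a ketene: C2 now bears C1 and its hydrogen and is double-bonded to C6, and C6 has lost its alkyl substituent and sits double-bonded to both C2 and the oxygen.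

Of this reaction's class 47 reactions are computed by us and summarised on a card (the numbers of one class's reactions, counted together); each is, as drawn, a Wolff rearrangement; they all start from a diazoketone whose carbonyl carbon is bound to a CH2 group or a saturated CH group. Energies are electronic energies at ωB97M-V/def2-TZVP//B3LYP-D3(BJ)/def2-SVP in the gas phase; a barrier counts from the minimum at the reactant end of the path. The card's median barrier is 33.9 kcal/mol, and eight of ten of its barriers lie between 32.7 kcal/mol and 37.0 kcal/mol. The card checks itself: one member is left out and estimated by the median of the rest, and so each in turn; the mean miss is 1.4 kcal/mol, and for 81% of the members the estimate comes within two kcal/mol. Without this reaction in the count the card's median, its estimate, is 33.9 kcal/mol. 34.0 kcal/mol is the barrier from this reaction's own calculation. That lies inside the span of the card's middle eight tenths. Estimate and calculation lie 0.1 kcal/mol apart, the estimate too low; on the mean the card errs by 1.4 kcal/mol, so this miss is the smaller. At the saddle point, C1-C2 measures 2.21 Å to 2.28 Å in eight of ten of the card's reactions, 2.24 Å by the card's estimate and 2.21 Å in the calculation; C1-C6 measures 1.59 Å to 1.66 Å in eight of ten of the card's reactions, 1.61 Å by the card's estimate and 1.62 Å in the calculation; C2-N8 measures 2.09 Å to 2.22 Å in eight of ten of the card's reactions, 2.15 Å by the card's estimate and 2.23 Å in the calculation.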